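`COC(=O)[C:2]1=[CH:4][CH:7]=[C:5](C)[CH2:6][S:10](=O)(=O)[CH2:3]1`

The bonds that have to be broken are C6-S10 and C3-S10, both at sulfur, in this reaction: `COC(=O)[C:2]1=[CH:4][CH:7]=[C:5](C)[CH2:6][S:10](=O)(=O)[CH2:3]1>>COC(=O)[C:2](/[CH:4]=[CH:7]\[C:5](C)=[CH2:6])=[CH2:3].O=[S:10]=O`. The step drawn here, read from left to right, is a cheletropic loss of sulfur dioxide from a 2,7-dihydrothiepine 1,1-dioxide to a hexa-1,3,5-triene whose middle double bond is cis along the chain. The reactant is a methyl ester with a seven-membered ring of six carbon atoms and one sulfur atom. Within that ring, S10 carries two oxygen atoms and has two ring neighbours, the methylene carbons C3 and C6. C3 is joined to C2, which bears the methyl ester group and is double-bonded to C4. C4 is singly bonded to C7, and C7 is double-bonded to C5, which bears a methyl group and is bonded to C6. C4 and C7 each carry one hydrogen. The product side has two separate molecules. One is sulfur dioxide, made up of S10 and its two oxygen atoms. The other is an open chain of six carbons, C3, C2, C4, C7, C5 and C6, with methylene ends at C3 and C6. No pair of atoms unbonded in the reactant is bonded in the products. C2-C3 rises to a double bond, C7-C4 rises to a double bond, and C6-C5 rises to a double bond. C4-C2 drops to a single bond, and C5-C7 drops to a single bond. The energies are electronic, in the gas phase; the geometries come from B3LYP-D3(BJ)/def2-SVP and stay the same at both levels; reaction energies are differences between the separate, relaxed molecules of the two sides. The reaction energy of this step is 13.0 kcal/mol at B3LYP/def2-SVP, 22.0 kcal/mol at B3LYP-D3(BJ)/def2-SVP: a shift of +9.0 kcal/mol. For this class (137 counted steps), the median shift is +8.9 kcal/mol, with eight of ten between +8.4 kcal/mol and +9.9 kcal/mol; this step, one of those counted, lies inside that span. As to a further step of the class, add 8.9 kcal/mol to the value at B3LYP/def2-SVP, and the result estimates its reaction energy at B3LYP-D3(BJ)/def2-SVP; the margin is 1.0 kcal/mol (how far the span above reaches from its median); the margin tells how well the one level can stand in for the other in this class, not how accurate either is. For this step the rule yields 13.0 kcal/mol plus 8.9 kcal/mol, that is 21.9 kcal/mol; the calculation at B3LYP-D3(BJ)/def2-SVP has 22.0 kcal/mol, a gap of 0.1 kcal/mol, inside the margin.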